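In the nitrile sulfide `FC(F)(F)[C:6]#[N+:9][S-:4]`, a trifluoromethyl group sits on C6, and the chain runs on through N9, with its formal positive charge, to S4, with its formal negative charge. In the aldehyde `CO[C@@H](C)[CH:1]=[O:5]`, C1 is double-bonded to O5 and bears a hydrogen and a neighbouring stereocentre, which carries a methoxy group and a methyl group. The reaction as drawn is `FC(F)(F)[C:6]#[N+:9][S-:4].CO[C@@H](C)[CH:1]=[O:5]>>CO[C@@H](C)[C@@H:1]1[S:4][N:9]=[C:6](C(F)(F)F)[O:5]1`. As drawn, from left to right, this step is a 1,3-dipolar cycloaddition of a nitrile sulfide to a carbonyl group. Two bonds form, C6-O5 and S4-C1. As drawn, C6-N9 drops to a double bond and O5-C1 drops to a single bond. The product `CO[C@@H](C)[C@H]1OC(C(F)(F)F)=NS1` is a five-membered ring holding sulfur, nitrogen, oxygen and two carbons.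

How high is the saddle point between these two ends? Is that height a single number, or does it move with the kind of energy quoted? How far does each kind of energy move it, and in which direction? Energies are given in electronic energy at ωB97M-V/def2-TZVP//B3LYP-D3(BJ)/def2-SVP in the gas phase, unless something else is named, and a barrier is counted from the separated molecules. On this footing, the calculation finds a 2.0 kcal/mol barrier in electronic energy above the separated molecules at ωB97M-V/def2-TZVP//B3LYP-D3(BJ)/def2-SVP in the gas phase.

The first step away from the bare electronic energy is the zero-point energy. Going from electronic energy to electronic energy with zero-point energy at B3LYP-D3(BJ)/def2-SVP in the gas phase raises the barrier, counted from the separated molecules, by 1.3 kcal/mol. The step then carries a 3.3 kcal/mol barrier in electronic energy with zero-point energy above the separated molecules at ωB97M-V/def2-TZVP//B3LYP-D3(BJ)/def2-SVP in the gas phase. Enthalpy is the next kind of energy. Going from electronic energy to enthalpy at B3LYP-D3(BJ)/def2-SVP in the gas phase moves the barrier, counted from the separated molecules, by 0.7 kcal/mol, which counts as about the same. The saddle point here stands at a 2.7 kcal/mol barrier in enthalpy above the separated molecules at ωB97M-V/def2-TZVP//B3LYP-D3(BJ)/def2-SVP in the gas phase.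

Free energy comes after that, at first with every vibration treated as harmonic. Going from electronic energy to free energy (harmonic, 1 atm) at B3LYP-D3(BJ)/def2-SVP in the gas phase raises the barrier, counted from the separated molecules, by 14.5 kcal/mol. The same saddle point now presents a 16.5 kcal/mol barrier in free energy (harmonic, 1 atm) above the separated molecules at ωB97M-V/def2-TZVP//B3LYP-D3(BJ)/def2-SVP in the gas phase.

The treatment of low modes after Grimme gives each vibration an entropy between that of a harmonic oscillator and that of a free rotor, nearer the rotor the softer the vibration, while zero-point energy and enthalpy stay harmonic. With this treatment, the step has a 16.9 kcal/mol barrier in free energy (low modes after Grimme, 1 atm) above the separated molecules at ωB97M-V/def2-TZVP//B3LYP-D3(BJ)/def2-SVP in the gas phase.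

The remaining choice is the standard state. On the molar standard state, the harmonic treatment yields a 14.7 kcal/mol barrier in free energy (harmonic, 1 M) above the separated molecules at ωB97M-V/def2-TZVP//B3LYP-D3(BJ)/def2-SVP in the gas phase. The treatment after Grimme on that same standard state yields a 15.0 kcal/mol barrier in free energy (low modes after Grimme, 1 M) above the separated molecules at ωB97M-V/def2-TZVP//B3LYP-D3(BJ)/def2-SVP in the gas phase.

Where does the step lead? The path shows a -33.3 kcal/mol reaction energy in electronic energy between the minima at the two ends of the path at B3LYP-D3(BJ)/def2-SVP in the gas phase. The calculation also finds a -44.0 kcal/mol reaction energy in electronic energy between the minima at the two ends of the path at ωB97M-V/def2-TZVP//B3LYP-D3(BJ)/def2-SVP in the gas phase.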